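Start with what is drawn, the azide `Clc1ccccc1[N:8]=[N+:5]=[N-:1]` and the alkene `CO/[CH:6]=[CH:7]/C#N`. The azide has three nitrogens in a row. N8 carries the chlorophenyl ring, and the chlorine stands on the ring carbon next to the one that holds N8. N5 sits in the middle with a formal positive charge. N1 is the terminal nitrogen, with a formal negative charge and no substituent. Now the alkene. C6 carries the methoxy group and one hydrogen. C7 carries the cyano group and one hydrogen. The two groups stand trans across C6-C7 as drawn.

What can these two molecules do to each other? The two ends of the azide, N1 and N8, bond to the two alkene carbons, and a five-membered ring closes. You have two ways to match them up. One is the cyano-bearing carbon at terminal nitrogen path, `Clc1ccccc1[N:8]=[N+:5]=[N-:1].CO/[CH:6]=[CH:7]/C#N>>CO[C@@H:6]1[N:8](c2ccccc2Cl)[N:5]=[N:1][C@H:7]1C#N`: N1-C7 forms and N8-C6 forms. The other is the cyano-bearing carbon at substituted nitrogen path, `Clc1ccccc1[N:8]=[N+:5]=[N-:1].CO/[CH:6]=[CH:7]/C#N>>CO[C@@H:6]1[N:1]=[N:5][N:8](c2ccccc2Cl)[C@H:7]1C#N`: N1-C6 forms and N8-C7 forms. On both, C6-C7 and N5-N8 each drop to a single bond. Compare the two rings: in `CO[C@H:6]1[C@H:7](C#N)[N:1]=[N:5][N:8]1c1ccccc1Cl` the aryl-bearing N8 is bonded to the carbon with the methoxy group, and in `CO[C@@H]1N=NN(c2ccccc2Cl)[C@H]1C#N` it is bonded to the carbon with the cyano group.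

Which match would you bet on from the structures alone? The forecaster reasoned that the oxygen lone pair on C6 would push into the double bond. It reasoned that this push would make C7 the nucleophilic end of the alkene. The forecaster assumed that the methoxy group would outweigh the single cyano group in setting the orbitals. It expected the azide to act as the electrophile, with its empty orbital concentrated on N1. The forecaster argued that N1 should therefore pair with C7 and N8 with C6. It thought that the other match would force N1 onto the carbon shielded by the oxygen lone pair. The forecaster expected that the path joining C7 to N1 would have the lower barrier. The forecaster guessed a size for the gap as well.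

Energies are given in electronic energy at ωB97M-V/def2-TZVP//B3LYP-D3(BJ)/def2-SVP in the gas phase and a barrier is counted from the separated molecules, unless something else is named. On the sense of the difference, the blind forecast that the cyano-bearing carbon at terminal nitrogen path would have the lower barrier holds: the barrier in electronic energy above the separated molecules at ωB97M-V/def2-TZVP//B3LYP-D3(BJ)/def2-SVP in the gas phase on the cyano-bearing carbon at substituted nitrogen path, 22.9 kcal/mol, is higher than that on the cyano-bearing carbon at terminal nitrogen path, 19.7 kcal/mol. The blind forecast of 2.5 kcal/mol for the gap by which the cyano-bearing carbon at terminal nitrogen path would lie below the other, both barriers taken in electronic energy above the separated molecules at ωB97M-V/def2-TZVP//B3LYP-D3(BJ)/def2-SVP in the gas phase, came out 0.7 kcal/mol too small, which counts as a hit.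

How far have the bonds come by the saddle point? Bond orders are Wiberg bond orders in the IAO basis, at B3LYP-D3(BJ)/def2-SVP. Take the path that joins C7 to N1, where the reacting atoms form a ring of five atoms at the transition state. There, N8-C6 has covered 38% of the way to its product bond order at the transition state of the cyano-bearing carbon at terminal nitrogen path, and N1-C7 has covered 42% of the way to its product bond order. Now turn to the rival path, where the reacting atoms again form a ring of five atoms. Here, N8-C7 has covered 36% of the way to its product bond order at the transition state of the cyano-bearing carbon at substituted nitrogen path, and N1-C6 has covered 45% of the way to its product bond order.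

Which path do the barriers single out, then? Back at the energies, the barrier in electronic energy above the separated molecules at ωB97M-V/def2-TZVP//B3LYP-D3(BJ)/def2-SVP in the gas phase of the cyano-bearing carbon at substituted nitrogen path lies 3.2 kcal/mol above that of the cyano-bearing carbon at terminal nitrogen path. The cyano-bearing carbon at terminal nitrogen path is favoured over the cyano-bearing carbon at substituted nitrogen path, of the paths computed.

What sets the two saddle points apart? Begin with the overall progress of the forming bonds. The mean share of their change in bond order that the two forming bonds have made at the transition state of the cyano-bearing carbon at terminal nitrogen path, 40%, and that at the transition state of the cyano-bearing carbon at substituted nitrogen path, 41%, are about the same. How evenly do those bonds move? The synchronicity at the transition state of the cyano-bearing carbon at substituted nitrogen path, 0.89, is smaller than that at the transition state of the cyano-bearing carbon at terminal nitrogen path, 0.95. And where does each saddle point stand along its path? The transition state is central in both paths.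

Now go on to the two rings themselves. The reaction energy in electronic energy between the separate, relaxed molecules of the two sides at ωB97M-V/def2-TZVP//B3LYP-D3(BJ)/def2-SVP in the gas phase on the cyano-bearing carbon at substituted nitrogen path, -23.2 kcal/mol, is higher than that on the cyano-bearing carbon at terminal nitrogen path, -25.3 kcal/mol. And with the method that supplied the geometries? The barrier in electronic energy above the separated molecules at B3LYP-D3(BJ)/def2-SVP in the gas phase on the cyano-bearing carbon at substituted nitrogen path, 18.5 kcal/mol, is higher than that on the cyano-bearing carbon at terminal nitrogen path, 15.0 kcal/mol.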